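`CCOC(=O)[C:6]1=[CH:8][C:7](=O)[C:3](=[O:9])[O:1]1`

An ethyl ester group sits on C6 of the ring, next to the ring oxygen O1 on one side and to C8 on the other, and the reaction as drawn is `CCOC(=O)[C:6]1=[CH:8][C:7](=O)[C:3](=[O:9])[O:1]1>>CCOC(=O)[C:6]([CH:8]=[C:7]=O)=[O:1].[C-:3]#[O+:9]`. As drawn, from left to right, this step is a loss of carbon monoxide from a furan-2,3-dione to an alpha-oxoketene. The reactant `CCOC(=O)[C:6]1=[CH:8][C:7](=O)[C:3](=[O:9])[O:1]1` is a five-membered ring of the atoms O1, C3, C7, C8 and C6, closed by the bond between C6 and O1. C6 and C8 share the ring's one carbon-carbon double bond, and C8 bears a single hydrogen and no other group. C7 is a ketone carbon, with a carbonyl oxygen that carries no label and stays on it through the step. C3 is the neighbouring carbonyl carbon, doubly bonded to O9 and singly bonded to C7 and to O1, and the ring thereby holds two adjacent carbonyl groups. The ester group on C6 has its own carbonyl and its ethoxy end, and neither takes part in the bonds that change. Two bonds break, O1-C3 and C3-C7, and both of them end at C3, so the unit of C3 and O9 is cut out of the ring. O1-C6 rises to a double bond. C7-C8 rises to a double bond, and C8-C6 drops to a single bond. C3-O9 rises to a triple bond. No new bond joins two atoms that were apart in the reactant. What is new in `CCOC(=O)[C:6](=[O:1])[CH:8]=[C:7]=O` is an open chain in place of the ring: a ketone at C6, bearing O1 beside the ester group, and a ketene end at C7, linked through the hydrogen-bearing C8. The second product, `[C-:3]#[O+:9]`, consists of C3 and O9 alone. Barriers from the reactant at its lowest located minimum, in electronic energy, in the gas phase, on geometries optimised at B3LYP-D3(BJ)/def2-SVP. 26.2 kcal/mol at M06-2X/def2-TZVP, 25.7 kcal/mol at ωB97M-V/def2-TZVP: this step's barrier moves by -0.5 kcal/mol between the two. Eight of ten of the 219 steps of its class computed alike show a move between -1.5 kcal/mol and -0.4 kcal/mol, with a median of -1.0 kcal/mol: this step lies inside that span. What to allow for on a next step of this class computed alike: 0.6 kcal/mol around the barrier at M06-2X/def2-TZVP with the class's median added, as in eight of ten or more of these steps. For this step too the sum came within the allowance: 25.2 kcal/mol, 0.5 kcal/mol from its barrier at ωB97M-V/def2-TZVP.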